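`CC(C)[C:6]1=[CH:3][CH2:1][S:7](=O)(=O)[C@H:2]1C`

The case under discussion is a cyclic sulfone, and the drawing already separates the two carbons that hold the sulfur. C1 is a methylene with two hydrogens and no other group. C2 carries a methyl group and one hydrogen, and it is a stereocentre. Next to C2 stands C6, which bears the isopropyl group and is doubly bonded to C3, and C3 links on to C1. S7 carries two oxygens and stands between C1 and C2. Read around, the atoms run C6, C3, C1, S7, C2 and back to C6. The ring as drawn has five members.

The reaction as drawn is `CC(C)[C:6]1=[CH:3][CH2:1][S:7](=O)(=O)[C@H:2]1C>>CC(C)/[C:6]([CH:3]=[CH2:1])=[CH:2]/C.O=[S:7]=O`. The right side shows two molecules, the open diene `C=C/C(=C\C)C(C)C` and sulfur dioxide `O=S=O`.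

As drawn, from left to right, this step is a cheletropic loss of sulfur dioxide from a 3-sulfolene to a diene.

C1-S7 breaks and C2-S7 breaks, and S7 leaves with its two oxygens. C1-C3 rises to a double bond, C6-C2 rises to a double bond, and C3-C6 drops to a single bond. Every carbon of the ring stays in the diene, with the isopropyl group on C6 and the methyl group on C2.

What one would anticipate from these structures comes first. The forecaster reasoned that a carbon-sulfur bond to the substituted carbon would be the weaker one. It expected the methyl group on C2 to stabilise the character developing at that carbon, and it expected C2-S7 to stretch ahead of C1-S7. The forecaster argued that one electronic reorganization should couple both cleavages. It expected a single transition state and no intermediate, and it expected the path to run in one stage. The forecaster reasoned that both bonds to sulfur would have to stretch before the forming diene brought any gain, and it judged the barrier from that cost. It expected the transition state to lie midway along the path.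

The path can now be followed from its reactant end, and two conventions govern what is quoted. Unless something else is named, an energy here is an electronic energy at B3LYP-D3(BJ)/def2-SVP in the gas phase, and a barrier is counted from the minimum at the reactant end of the path. The bond orders are of Wiberg's kind, in the IAO basis and the charges are IAO charges.

The two bonds to watch along the path are C1-S7 and C2-S7, each read as a length and as a bond order. 26% into the stretch of the path in which the bonds change, the electronic energy at B3LYP-D3(BJ)/def2-SVP in the gas phase stands at 16.0 kcal/mol above the minimum at the reactant end of the path; C1-S7 is 2.17 Å long (bond order 0.52), C2-S7 is 2.02 Å long (0.59).

Where on this path does the transition state lie? The transition state lies at 52% of the stretch of the path in which the bonds change. The blind forecast that the transition state would be central holds: judged by how far the bond changes have come, the transition state is central.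

S7 and its two carbons are again what there is to look at. 52% into the stretch of the path in which the bonds change, the electronic energy at B3LYP-D3(BJ)/def2-SVP in the gas phase stands at 22.2 kcal/mol above the minimum at the reactant end of the path; C1-S7 is 2.46 Å long (bond order 0.28), C2-S7 is 2.26 Å long (0.37). The point at 52% of that stretch is not the path's end: its energy stands 20.1 kcal/mol above the minimum at the product end of the path. The calculation gives a 2.1 kcal/mol reaction energy in electronic energy between the minima at the two ends of the path at B3LYP-D3(BJ)/def2-SVP in the gas phase.

How high is the climb to the saddle point? The climb comes out as a 22.2 kcal/mol barrier in electronic energy above the minimum at the reactant end of the path at B3LYP-D3(BJ)/def2-SVP in the gas phase. Beside it stands a 37.7 kcal/mol barrier in electronic energy above the minimum at the reactant end of the path at ωB97M-V/def2-TZVP//B3LYP-D3(BJ)/def2-SVP in the gas phase. For the height of the barrier, the blind forecast of 33.0 kcal/mol for the barrier in electronic energy above the minimum at the reactant end of the path at B3LYP-D3(BJ)/def2-SVP in the gas phase lies 10.8 kcal/mol over the calculated value.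

Do the two bonds to sulfur change together or one after the other? C1-S7 reaches half of its change at 42% of the stretch of the path in which the bonds change, and C2-S7 reaches half of its change at 50% of that stretch. The blind forecast that C2-S7 would change before C1-S7 along the path has the numbers leaning against it: they put C1-S7 ahead, though not by enough on every measure for a firm call.

The shape of the path is the remaining matter. The forecast that the path would run in one stage holds: along the path the bonds change in one stage. With the geometries unchanged, a better level, ωB97M-V/def2-TZVP, gives this step a reaction energy of +15.8 kcal/mol.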